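`c1ccccc1S(=O)(NC(=O)c1[c:6](C(F)(F)[F:8])[n:2]([n:1]c1)-[c:3]1[c:7](ccc[c:4]1[CH3:9])[CH3:5])=O`

Every bond survives this step, and start and end are drawn alike: the five-membered pyrazole ring, the six-membered aryl ring on N2, and the sulfonyl amide chain all stay intact. Here is the molecule: `c1ccccc1S(=O)(NC(=O)c1[c:6](C(F)(F)[F:8])[n:2]([n:1]c1)-[c:3]1[c:7](ccc[c:4]1[CH3:9])[CH3:5])=O` The moving part is the N2-C3 bond, with the pyrazole nitrogen at one end and the aryl carbon at the other. The motion is a rotation around the bond linking two aromatic rings, by way of the flat form. Note to self: the carbonyl of the sulfonyl amide chain hangs on the ring carbon next to C6, far from N2, and the remaining ring carbon, bearing only hydrogen, sits next to N1. Around N2-C3, C6 bears a trifluoromethyl group, N1 is bare, C7 bears a methyl group and C4 bears a methyl group. Going through the plane brings C6 past C4 and N1 past C7. A neural network potential named OrbMol v2 yielded the structures and energies.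

The forecaster, working only from the drawing, reasoned that methyls at both ortho positions kept the aryl ring from lying flat against the pyrazole, and judged that the rings began almost perpendicular, with little conjugation lost and a small tilt allowed by the unequal sides of the pyrazole. In the flat form it took the trifluoromethyl on C6 meeting the methyl on C4 as the decisive clash. The methyl on C7 met only the lone pair on N1, a mild contact that perhaps even gained from a weak attraction between its hydrogens and the nitrogen. The five-membered ring splayed its substituents outward, it noted, which eased matters, though the short N2-C3 bond pulled the groups together. It allowed for relief through outward bending of both substituents, widened angles at C3 and N2, some pyramidalising, and a turn of the trifluoromethyl to stagger its fluorines against the methyl. Returning conjugation at planarity counted for little, and the remote sulfonyl amide chain hardly at all. It settled on a substantial barrier.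

First the shape. The twist about N2-C3 is about 85° in the form it leaves, 17° in the transition state and about 85° in the form it reaches. On the twist at the start the forecaster gave 86°, which is about 1° too wide. In the form it leaves N2-C3 is 1.44 Å, at the transition state 1.48 Å, in the form it reaches 1.44 Å. At the transition state the angle N1-N2-C3 comes to 112°; it is 118° in the form it leaves and 119° in the form it reaches. The dihedral angle C6-N2-C3-C7 is 162° at the saddle point. Next the contacts. On the edge where C6 faces C4, the closest contact at the transition state is F8···H9 at 2.09 Å. On the edge where N1 faces C7, the closest contact at the saddle point is N1···H5 at 2.40 Å.

Now the energy. Numbers mean gas-phase electronic energy, measured from the starting form, if nothing else is said. The step needs a climb of 36.9 kcal/mol in electronic energy to the saddle point, and adding thermal terms gives a free energy barrier of 39.2 kcal/mol at 298 K (low modes after Grimme). The path was followed from one starting conformer. The guess for the barrier in electronic energy, 24.0 kcal/mol, was 12.9 kcal/mol too low. The potential approximates ωB97M-V/def2-TZVPD. End minus start is 0.0 kcal/mol in electronic energy, too little to call one the lower, and in free energy at 298 K, the end minus the start is 0.2 kcal/mol. One ring is symmetric about the axis in the drawing, so a turn in the opposite sense brings equivalent atoms together; it was not computed.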